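Start with what sits on the reacting atoms. In `Br[C:1]#[N+:2][O-:8]` a bromine hangs on C1, and the chain runs from C1 through N2 to O8, with a formal positive charge on N2 and a negative one on O8. In `O=C/[CH:6]=[CH:3]/c1ccco1` the alkene carbon C6 is next to the aldehyde group, and C3 carries the furyl ring. To reach `O=C[C@@H:6]1[O:8][N:2]=[C:1](Br)[C@H:3]1c1ccco1`, C1-C3 forms and O8-C6 forms, C1-N2 drops from a triple to a double bond, and C3-C6 drops to a single bond. The reacting atoms make a ring of five at the transition state, where the aldehyde's carbonyl group is s-cis to the reacting C3-C6 double bond.

The forecaster reasoned that the bromine makes the dipole small and electrophilic, and that such a dipole should add readily even to an alkene damped by conjugation on both sides. It reasoned that the aldehyde would stay conjugated with C6 as the oxygen arrives, and that the flat furyl ring should cost next to nothing. For the reaction energy, the forecaster argued that trading two pi bonds for two sigma bonds should release a lot of energy, and that losing the conjugated chain from furyl ring to aldehyde would take some of it back.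

Now the numbers, and one convention for them: what follows is electronic energy at ωB97M-V/def2-TZVP on geometries from B3LYP-D3(BJ)/def2-SVP in the gas phase wherever nothing else is named, with each barrier counted from the separated molecules. The saddle point stands at a barrier in electronic energy above the separated molecules at ωB97M-V/def2-TZVP//B3LYP-D3(BJ)/def2-SVP in the gas phase that comes to 10.4 kcal/mol. On the height of the climb, the blind forecast of 12.5 kcal/mol for the barrier in electronic energy above the separated molecules at ωB97M-V/def2-TZVP//B3LYP-D3(BJ)/def2-SVP in the gas phase came out 2.1 kcal/mol too high. The product side lies at a -48.8 kcal/mol reaction energy in electronic energy between the separate, relaxed molecules of the two sides at ωB97M-V/def2-TZVP//B3LYP-D3(BJ)/def2-SVP in the gas phase. The blind forecast of -43.0 kcal/mol for the reaction energy in electronic energy between the separate, relaxed molecules of the two sides at ωB97M-V/def2-TZVP//B3LYP-D3(BJ)/def2-SVP in the gas phase came out 5.8 kcal/mol too high.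

That same saddle point can be quoted in other kinds of energy. As a next layer, going from electronic energy to electronic energy with zero-point energy at B3LYP-D3(BJ)/def2-SVP in the gas phase moves the barrier, counted from the separated molecules, by 0.6 kcal/mol, which counts as about the same. The enthalpy of activation is the heat content of the saddle point minus that of the starting molecules, vibrational and thermal terms included. For this step, going from electronic energy to enthalpy at B3LYP-D3(BJ)/def2-SVP in the gas phase moves the barrier, counted from the separated molecules, by 0.2 kcal/mol, which counts as about the same. The free energy is another matter: the calculation gives a barrier in free energy (harmonic, 1 atm) above the separated molecules at ωB97M-V/def2-TZVP//B3LYP-D3(BJ)/def2-SVP in the gas phase that comes to 23.3 kcal/mol. Treating the low modes differently leads to a barrier in free energy (low modes after Grimme, 1 atm) above the separated molecules at ωB97M-V/def2-TZVP//B3LYP-D3(BJ)/def2-SVP in the gas phase that comes to 23.6 kcal/mol. Changing the standard state leaves a barrier in free energy (harmonic, 1 M) above the separated molecules at ωB97M-V/def2-TZVP//B3LYP-D3(BJ)/def2-SVP in the gas phase that comes to 21.4 kcal/mol.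

Next comes the choice of method on fixed geometries: with the saddle point and the minima on both sides kept as optimised at B3LYP-D3(BJ)/def2-SVP, the barrier in electronic energy above the separated molecules in the gas phase comes to 5.8 kcal/mol at B3LYP-D3(BJ)/def2-SVP, 6.2 kcal/mol at PBE0-D3(BJ)/def2-SVP, 9.0 kcal/mol at PBE0-D3(BJ)/def2-TZVP and 10.4 kcal/mol at ωB97M-V/def2-TZVP. Against the geometry's own method, set against B3LYP-D3(BJ)/def2-SVP, PBE0-D3(BJ)/def2-SVP//B3LYP-D3(BJ)/def2-SVP moves the barrier, counted from the separated molecules, by 0.4 kcal/mol, which counts as about the same, both in electronic energy in the gas phase. With the other basis, set against B3LYP-D3(BJ)/def2-SVP, PBE0-D3(BJ)/def2-TZVP//B3LYP-D3(BJ)/def2-SVP raises the barrier, counted from the separated molecules, by 3.2 kcal/mol, both in electronic energy in the gas phase.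

The surroundings come at the end. For toluene, going from the gas phase to the SMD (solvation model based on density) continuum model of toluene at B3LYP-D3(BJ)/def2-SVP, in electronic energy, raises the barrier, counted from the separated molecules, by 1.6 kcal/mol. For acetonitrile, going from the gas phase to the SMD (solvation model based on density) continuum model of acetonitrile at B3LYP-D3(BJ)/def2-SVP, in electronic energy, raises the barrier, counted from the separated molecules, by 2.1 kcal/mol.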